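The reaction `CCS[C@H]1C[C@@H:2]2[CH:7]=[CH:5][C@H:4]1[N:8]=[N:6]2>>CCS[C@H]1C[CH:2]=[CH:7][CH:5]=[CH:4]1.[N:6]#[N:8]` starts from a molecule in which C2 and C4 each carry one nitrogen of an azo unit: C2 is bonded to N6, C4 to N8, and N6 and N8 share a double bond. C2 and C4 each bear one hydrogen. Next to C4 stands the ring carbon that carries the ethylsulfanyl group; next to C2 stands a methylene carbon, and these two carbons are joined to each other. The other link between C2 and C4 runs through C7 and C5, which share a carbon-carbon double bond. The carbon skeleton of the starting molecule is a ring of six atoms with one double bond. In the reaction C2-N6 breaks and N8-C4 breaks, and the azo unit leaves as dinitrogen, with N6-N8 rising to a triple bond. In the ring, C2-C7 rises to a double bond, C4-C5 rises to a double bond and C5-C7 drops to a single bond, which gives a cyclohexadiene in which C2 and C4 now bear no nitrogen.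

37 reactions that we have computed ourselves make up a card (a summary in numbers, counted over reactions of one class) of this reaction's class: each is, as drawn, a retro-Diels-Alder loss of dinitrogen from the bridged adduct of an azine and an alkene or allene; without exception they start from the adduct of 3-methyl-1,2,4,5-tetrazine, pyridazine or a 1,2,4-triazine, and ethene, a monosubstituted alkene, an (E)-1,2-disubstituted alkene, a 1,1-disubstituted alkene or a cyclopropene; they have 9 to 12 non-hydrogen atoms in all. All energies here are electronic, at ωB97M-V/def2-TZVP//B3LYP-D3(BJ)/def2-SVP in the gas phase, and a barrier is measured from the minimum at the reactant end of the path. From 8.8 kcal/mol to 11.4 kcal/mol run the middle eight tenths of the card's barriers; the median of all is 10.0 kcal/mol. The card's test on itself: each member is left out in turn and given the median of the others; the mean absolute error is 0.8 kcal/mol, and 92% of the estimates lie within two kcal/mol. For this reaction the estimate, the median of the other members, is 10.0 kcal/mol. The calculation on this reaction itself puts the barrier at 9.7 kcal/mol. Against the card's middle eight tenths this barrier lies inside the span. The estimate missed by 0.3 kcal/mol, too high; that is smaller than the card's mean error of 0.8 kcal/mol. For the two breaking bonds the card keeps two counts: one of the shorter and one of the longer in each reaction; at the saddle point, for the shorter breaking bond (C2-N6 here) eight of ten of the card's reactions have 1.79 Å to 1.82 Å, the card estimates 1.81 Å, and the calculation gives 1.81 Å; for the longer breaking bond (N8-C4 here) eight of ten of the card's reactions have 1.81 Å to 1.84 Å, the card estimates 1.83 Å, and the calculation gives 1.82 Å.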